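The forecaster could see two drawn molecules, the product they join into, and the list of bonds that change. It could see no geometry, no energy and no bond order. As drawn, partner A is `CC[N:4]=[N+:2]=[N-:5]`, which bears N2, N4 and N5, and partner B is `[CH2:6]=[C:7](C)CC`, which bears C6 and C7. The product `CC[N:4]1[N:2]=[N:5][CH2:6][C@@:7]1(C)CC` holds a ring of five atoms made of the three nitrogens and the two alkene carbons. N4 carries an ethyl group. C7 carries a methyl and an ethyl group, and C6 is a methylene end. Two new bonds are needed, N4-C7 and N5-C6.

How high would the climb be? The forecaster reasoned that neither molecule offers the other a strong electronic pairing. It therefore expected a barrier of the kind it associated with an alkyl azide meeting a plain alkene. The forecaster thought that counting from a weakly bound complex would add something to that figure.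

How long would the two forming bonds be at the saddle point? The forecaster argued that C6 is open to approach, and that C7 with its two alkyl groups is harder to reach. It also thought that C7 could bear some positive character. N4-C7 was therefore expected to be the longer contact, and N5-C6 was expected to be the shorter one.

Where along the path would the saddle point lie? The forecaster judged that both contacts would still be well away from their final lengths. It weighed that against the barrier and the energy release it expected, and its guess was a central transition state.

Now to the optimised structures, beginning with the shape of the path. In the calculation, the path has a single stage, and the reacting atoms form a ring of five atoms at the saddle point.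

What is the contact at the substituted carbon? The saddle point has an N4-C7 distance of 2.20 Å at the transition state. On this distance, the forecast of 2.35 Å for N4-C7 came out 0.15 Å too long, which counts as a hit.

What is the contact at the methylene end? The same structure shows an N5-C6 distance of 2.12 Å. The forecast of 2.15 Å for N5-C6 came out 0.03 Å too long, which counts as a hit. For reference, the ring once closed has an N4-C7 distance of 1.48 Å at the product end of the path and an N5-C6 distance of 1.48 Å.

How much does each molecule pay to reach that geometry, and what comes back? A convention is needed before any energy: unless something else is named, an energy here is an electronic energy at ωB97M-V/def2-TZVP on geometries from B3LYP-D3(BJ)/def2-SVP in the gas phase, and a barrier is counted from the complex of the two partners. The deformation of the azide costs an electronic distortion energy of partner A of 21.8 kcal/mol at B3LYP-D3(BJ)/def2-SVP in the gas phase. For the alkene the calculation finds an electronic distortion energy of partner B of 8.5 kcal/mol at B3LYP-D3(BJ)/def2-SVP in the gas phase. Set against these stands an electronic interaction energy of -15.9 kcal/mol between the two distorted partners at the transition state at B3LYP-D3(BJ)/def2-SVP in the gas phase.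

How high is the barrier, then? Several methods were applied to one set of geometries: on the geometries optimised at B3LYP-D3(BJ)/def2-SVP, the saddle point's and those of the minima on both sides, the barrier in electronic energy above the complex of the two partners in the gas phase comes to 19.3 kcal/mol at B3LYP-D3(BJ)/def2-SVP, 18.3 kcal/mol at B3LYP-D3(BJ)/6-31G(d), 18.9 kcal/mol at PBE0-D3(BJ)/def2-SVP, 23.0 kcal/mol at ωB97X-D/def2-SVP and 24.7 kcal/mol at ωB97M-V/def2-TZVP. As to that final figure, the blind forecast of 23.0 kcal/mol for the barrier in electronic energy above the complex of the two partners at ωB97M-V/def2-TZVP//B3LYP-D3(BJ)/def2-SVP in the gas phase came out 1.7 kcal/mol too low, which counts as a hit. The ring closure ends with a -26.8 kcal/mol reaction energy in electronic energy between the minima at the two ends of the path at ωB97M-V/def2-TZVP//B3LYP-D3(BJ)/def2-SVP in the gas phase.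

How far have the bonds come at the saddle point? A definition comes in here: by bond order is meant the Wiberg bond order in the IAO basis, by charge the IAO charge, at B3LYP-D3(BJ)/def2-SVP. For the contact at C7, N4-C7 stands at 30% of its change in bond order at the transition state. For the contact at C6, N5-C6 stands at 38% of its change in bond order. Over both, on average the two forming bonds stand at 34% of their change in bond order. Concerning the place of the saddle point on the path, the blind forecast that the transition state would be central does not hold: this is an early transition state.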